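Which bonds are made and broken in the step `COC(=O)[C:5](/[CH:4]=[N:1]/c1cccc(OC)c1)=[N+:9]=[N-:8]>>COC(=O)[c:5]1[cH:4][n:1](-c2cccc(OC)c2)[n:8][n:9]1`, and what stands at the reacting atoms? The step drawn here, read from left to right, is a ring closure of an alpha-diazoimine to a 1,2,3-triazole.

N1-N8 has to be made, and no bond breaks outright. This new bond joins the imine nitrogen N1 to the terminal nitrogen N8 of the diazo group, and it closes the open chain N1, C4, C5, N9, N8 into a ring. The molecule on the left is an open-chain methyl ester whose alpha carbon, C5, carries the diazo group through N9 and the imine carbon C4. The molecule on the right is a neutral triazole, with a five-membered ring of two carbon atoms and three adjacent nitrogen atoms. With the ring of the product written in localised bonds, C4-C5 rises to a double bond. In the same drawing, N1-C4 and C5-N9 each drop to a single bond. The formal charges of the left side stand on the diazo group, plus on N9 and minus on N8; the right side carries formal charges on no atom. At the reacting atoms, C5 bears the carbonyl carbon of the methyl ester group, and C4 bears one hydrogen atom. N8 and N9 bear no substituent. N1 bears a meta-methoxyphenyl group, bonded through a carbon of the benzene ring, and on the right it has three bonded neighbours: C4, N8 and that carbon.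

A reaction energy is the difference between the reactant and the product, each at its lowest located minimum; all energies are electronic energies in the gas phase; the geometries come from B3LYP-D3(BJ)/def2-SVP and stay the same at both levels. From B3LYP-D3(BJ)/def2-SVP to ωB97M-V/def2-TZVP this step's reaction energy goes from -14.8 kcal/mol to -19.2 kcal/mol; that is a shift of -4.4 kcal/mol. Within the class, over 92 counted steps, the median shift is -4.5 kcal/mol and eight of ten fall between -5.7 kcal/mol and -3.9 kcal/mol; this step, one of those counted, lies inside that span. As to a further step of the class, take 4.5 kcal/mol off its reaction energy at B3LYP-D3(BJ)/def2-SVP to estimate the one at ωB97M-V/def2-TZVP, allowing 1.2 kcal/mol, that span's farthest reach from its median; such a margin covers the move from one level to the other and says nothing of the error left at the second. On this step: -14.8 kcal/mol less 4.5 kcal/mol gives -19.3 kcal/mol; at ωB97M-V/def2-TZVP the calculation gives -19.2 kcal/mol; 0.1 kcal/mol apart, inside the margin.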